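We start at the reactant end of the path, with the open chain on the board: `C[C:3]#[N+:6][N-:2]/[CH:4]=[N:9]/c1ccc(F)cc1>>C[c:3]1[n:6][n:2][cH:4][n:9]1-c1ccc(F)cc1`. The step drawn here, read from left to right, is a ring closure of an N-imidoyl nitrile imine to a 4H-1,2,4-triazole.

Let us read the left side slowly. C3 carries the methyl group and is triple-bonded to N6, which bears the formal positive charge. N6 is joined to N2, which bears the formal negative charge. N2 is joined by a single bond to C4, which bears one hydrogen, and C4 is double-bonded to N9, which carries the fluorophenyl ring. The chain runs C3, N6, N2, C4, N9, so its two ends are C3 and N9, and a bond between these two closes a ring. On the right stands a five-membered ring of two carbons and three nitrogens, and the formal charges are gone.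

Now for the bonds, and one convention comes first. By bond order is meant the Wiberg bond order in the IAO basis, by charge the IAO charge. One bond is new in the drawing: C3-N9 forms. N2-C4 rises to a double bond, and C4-N9 drops to a single bond. C3-N6, triple on the left, is double in the ring as we draw it.

We also need a convention for the energies on the board: unless the sentence names something else, read every energy as electronic energy at B3LYP-D3(BJ)/def2-SVP in the gas phase and every barrier as measured from the minimum at the reactant end of the path. The path has a single stage.

So we follow that path, and the pair of atoms to watch is C3 and N9. In the calculation, 2% into the stretch of the path in which the bonds change, the electronic energy at B3LYP-D3(BJ)/def2-SVP in the gas phase stands at 5.8 kcal/mol above the minimum at the reactant end of the path; C3-N9 is 2.59 Å long (bond order 0.12).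

Where does the transition state lie? The transition state comes at 15% of the stretch of the path in which the bonds change.

How high does it stand? The calculation finds a 6.2 kcal/mol barrier above the minimum at the reactant end of the path, in electronic energy at B3LYP-D3(BJ)/def2-SVP in the gas phase. Beside it stands a 4.8 kcal/mol barrier above the minimum at the reactant end of the path, in electronic energy at ωB97M-V/def2-TZVP//B3LYP-D3(BJ)/def2-SVP in the gas phase.

How far has the bond change come at that saddle point? Judged by how far the bond change has come at the transition state, 11% (under 40% early, over 60% late), the transition state is early; the per cent of the stretch says where it lies on the way, which is another measure.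

Where does the new bond between C3 and N9 stand midway in its change? C3-N9 is half changed at 55% of the stretch of the path in which the bonds change.

The bond to look at is C3-N9. On the computed path, 97% into the stretch of the path in which the bonds change, the electronic energy at B3LYP-D3(BJ)/def2-SVP in the gas phase stands at 30.1 kcal/mol below the minimum at the reactant end of the path; C3-N9 is 1.49 Å long (bond order 1.10). At 97% of that stretch the path is not yet at its end: the energy there lies 18.7 kcal/mol above the minimum at the product end of the path. The step has a reaction energy that comes to -48.8 kcal/mol between the minima at the two ends of the path, in electronic energy at B3LYP-D3(BJ)/def2-SVP in the gas phase. This step's reaction energy is better taken from ωB97M-V/def2-TZVP, which on the same geometries gives -56.8 kcal/mol.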